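What sits on the reacting atoms in `CC(=O)[CH:5]=[N+:7]=[N-:4].COC(=O)C[C:2]#[C:3]C>>COC(=O)C[C:2]1=[C:3](C)[C@H:5](C(C)=O)[N:7]=[N:4]1`? On the left, C5 carries an acetyl group and a hydrogen, and it is joined to N7, which bears the formal plus charge. N7 is joined to the end nitrogen N4, which bears the formal minus charge. In the other molecule, C3 carries a methyl group, and C2 carries a methylene that leads on to the ester group.

As drawn, from left to right, this step is a 1,3-dipolar cycloaddition of a diazo compound to an alkyne.

Partner A is `CC(=O)[CH:5]=[N+:7]=[N-:4]`, which bears N4, C5 and N7, and partner B is `C[C:3]#[C:2]CC(=O)OC`, which bears C2 and C3.

Which bonds have to form? Two: C5-C3 and N4-C2, so a ring of five atoms closes. In the product as drawn, C5-N7 is a single bond, while C3-C2 and N7-N4 are double bonds. One convention before we go on: by bond order is meant the Wiberg bond order in the IAO basis, by charge the IAO charge, at B3LYP-D3(BJ)/def2-SVP.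

Now, what would you expect from these groups? The forecaster reasoned that the acetyl group would draw electron density from C5. It reasoned that partner A would then be less reactive toward a plain alkyne. The forecaster judged that the methylene would keep the ester group from conjugating with the triple bond. It reasoned that bending the linear alkyne and the loss of entropy would add to the barrier. The forecaster reasoned that C5 would carry the larger orbital coefficient and would engage first. It expected C5-C3 to be the bond further along at the transition state. It also expected C5-C3 to be shorter than N4-C2 there.

So let us go to the transition state. How long are the two forming bonds? The optimised structure has 2.26 Å for C5-C3 and 2.19 Å for N4-C2 at the transition state. The expectation that C5-C3 would be shorter than N4-C2 did not hold. The forecast of 2.25 Å for C5-C3 proved 0.01 Å too short, which counts as a hit. The forecast of 2.40 Å for N4-C2 proved 0.21 Å too long.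

How far has each bond come? C5-C3 stands at 30% of its change in bond order, and N4-C2 stands at 28% of its change in bond order. You can also compare the bond orders directly: the bond order of C5-C3 at the transition state, 0.30, and that of N4-C2, 0.31, are about the same. The blind forecast that C5-C3 would be further along than N4-C2 at the transition state stays open: the calculation does not settle it.

Where does this point lie between the two ends? This is an early transition state, and the path has a single stage.

Which pair of frontier orbitals lies closer? Here the gap from the HOMO of partner A to the LUMO of partner B at B3LYP-D3(BJ)/def2-SVP, 7.1 eV, is larger than the gap from the HOMO of partner B to the LUMO of partner A at B3LYP-D3(BJ)/def2-SVP, 4.8 eV.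

How high is the climb? You need the ground rules for energies here: energies are given in free energy (low modes after Grimme, 1 M) at ωB97M-V/def2-TZVP//B3LYP-D3(BJ)/def2-SVP in the gas phase and a barrier is counted from the complex of the two partners, unless something else is named. On that footing the calculation arrives at a barrier of 27.2 kcal/mol at ωB97M-V/def2-TZVP//B3LYP-D3(BJ)/def2-SVP in the gas phase, in free energy (low modes after Grimme, 1 M), above the complex of the two partners. The blind forecast of 24.0 kcal/mol for the barrier in free energy (low modes after Grimme, 1 M) above the complex of the two partners at ωB97M-V/def2-TZVP//B3LYP-D3(BJ)/def2-SVP in the gas phase proved 3.2 kcal/mol too low.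

What does it cost to bend each partner into shape? In the computed structures, the electronic distortion energy of partner A at B3LYP-D3(BJ)/def2-SVP in the gas phase, 22.9 kcal/mol, is larger than that of partner B, 12.5 kcal/mol. Opposite these costs stands an electronic interaction energy of -22.9 kcal/mol between the two distorted partners at the transition state at B3LYP-D3(BJ)/def2-SVP in the gas phase.

Where does the step end? At the ring you saw drawn on the right, with a reaction energy of -38.7 kcal/mol at ωB97M-V/def2-TZVP//B3LYP-D3(BJ)/def2-SVP in the gas phase, in free energy (low modes after Grimme, 1 M), between the minima at the two ends of the path.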